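Start with the groups on the reacting atoms in `C[N-:3][N+:9]#[C:5]C(F)(F)F.OC[C:4]#[CH:2]>>C[n:3]1[n:9][c:5](C(F)(F)F)[c:4](CO)[cH:2]1`: a methyl group on N3, a trifluoromethyl group on C5, a hydroxymethyl group on C4 and a hydrogen on C2. The step drawn here, read from left to right, is a 1,3-dipolar cycloaddition of a nitrile imine to an alkyne. The nitrile imine offers a chain of three reacting atoms, N3, N9 and C5. As drawn, N3 carries a formal negative charge and N9 a formal positive charge. N9 has no substituent of its own and is joined to C5 by a triple bond. The trifluoromethyl group is attached to C5 through a carbon-carbon single bond, and none of its bonds changes here. The alkyne is a small terminal one: its two reacting atoms, C4 and C2, are joined by a triple bond. The hydroxyl group sits on the methylene next to C4, outside the reacting atoms, and stays as it is. Two bonds form. C5-C4 forms between the carbon bearing the trifluoromethyl group and the alkyne carbon bearing the hydroxymethyl group. N3-C2 forms between the methylated nitrogen and the alkyne carbon bearing the hydrogen. At the saddle point the reacting atoms form a ring of five atoms: N3, N9, C5, C4 and C2. No bond breaks in this step; C5-N9 and C4-C2, drawn as triple bonds on the left, are ring bonds on the right. The product is a neutral pyrazole, a new five-membered ring. In it N3 bears the methyl group, C5 the trifluoromethyl group, C4 the hydroxymethyl group and C2 its hydrogen, and the formal charges of the nitrile imine are gone. Gas phase, electronic energies, barriers from the separated molecules; the geometries come from B3LYP-D3(BJ)/def2-SVP. This step's barrier reads 8.4 kcal/mol at B3LYP/def2-SVP and 2.5 kcal/mol at B3LYP-D3(BJ)/def2-SVP, a move by -5.9 kcal/mol. The 108 steps of its class computed alike show -5.9 kcal/mol in the median for that change, eight of ten between -7.6 kcal/mol and -4.8 kcal/mol: this step lies inside that span. Add the class's median to a barrier at B3LYP/def2-SVP: in eight of ten or more of these steps the sum lay within 1.7 kcal/mol of the barrier at B3LYP-D3(BJ)/def2-SVP; on a next step of the class allow for as much. For this step the sum is 2.5 kcal/mol and the barrier at B3LYP-D3(BJ)/def2-SVP 2.5 kcal/mol: 0.0 kcal/mol apart, within the allowance; taken as it is, the barrier at B3LYP/def2-SVP misses that at B3LYP-D3(BJ)/def2-SVP by 5.9 kcal/mol; this step is one of the 108 steps counted.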